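Notes on one step, for later use. Start at the reactant end of the path, where every bond stands as drawn: `[NH:9]=[NH:5].C/[CH:3]=[N:7]/C>>C[CH2:3][NH:7]C.[N:9]#[N:5]`. The step drawn here, read from left to right, is a transfer of two hydrogens from cis-diimide to an imine.

Read the left side atom by atom. In `[NH:9]=[NH:5]`, N9 and N5 share a double bond, H9 is on N9 and H5 is on N5. In `C/[CH:3]=[N:7]/C`, C3 and N7 share a double bond; C3 carries a methyl group and its own hydrogen, and N7 carries the other methyl group. Now the right side. In `C[CH2:3][NH:7]C`, the former H9 is on C3 and the former H5 is on N7, and a single bond joins C3 and N7. The other species, `[N:9]#[N:5]`, is just the two nitrogens, N9 and N5, joined by a triple bond.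

Bookkeeping from the drawing. Two bonds form, H9-C3 and H5-N7. Two bonds break, H9-N9 and N5-H5. C3-N7 drops to a single bond. N9-N5 rises to a triple bond. H9 and H5 start on neighbouring atoms and end on neighbouring atoms. Both methyl groups stay on the atoms that carry them in the drawing. The atoms to watch are H9, H5, N9, N5, C3 and N7.

Ground rules for these notes, to keep the numbers straight when I come back to them. Energies are given in electronic energy at B3LYP-D3(BJ)/def2-SVP in the gas phase, unless something else is named, and a barrier is counted from the complex of the two partners. By bond order is meant the Wiberg bond order in the IAO basis, by charge the IAO charge.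

Where on the path does the transition state lie? The transition state comes at 47% of the stretch of the path in which the bonds change. At that point look at H9 and H5, each with an old partner and a new one: 47% into the stretch of the path in which the bonds change, the electronic energy at B3LYP-D3(BJ)/def2-SVP in the gas phase stands at 6.6 kcal/mol above the complex of the two partners; H9-C3 is 1.67 Å long (bond order 0.20), H5-N7 is 1.44 Å long (0.30), H9-N9 is 1.15 Å long (0.70), N5-H5 is 1.17 Å long (0.62).

How high is the climb? The calculation gives a 6.6 kcal/mol barrier in electronic energy above the complex of the two partners at B3LYP-D3(BJ)/def2-SVP in the gas phase. Right beside it stands a 12.7 kcal/mol barrier in electronic energy above the complex of the two partners at ωB97M-V/def2-TZVP//B3LYP-D3(BJ)/def2-SVP in the gas phase.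

How far have the bond changes come at the transition state? Judged by how far the bond changes have come, the transition state is early. The path runs in one stage.

What lengths and bond orders do H9-C3 and H5-N7 reach further along the path? 76% into the stretch of the path in which the bonds change, the electronic energy at B3LYP-D3(BJ)/def2-SVP in the gas phase stands at 31.5 kcal/mol below the complex of the two partners; H9-C3 is 1.15 Å long (bond order 0.79), H5-N7 is 1.02 Å long (0.80), H9-N9 is 1.63 Å long (0.13), N5-H5 is 1.62 Å long (0.12). The point at 76% of that stretch is not the path's end: its energy stands 28.7 kcal/mol above the minimum at the product end of the path. For the step, the calculation finds a reaction energy in electronic energy between the minima at the two ends of the path at B3LYP-D3(BJ)/def2-SVP in the gas phase that comes to -60.2 kcal/mol.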